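The bonds I have to make in `C=C[C:5]([CH:7]=[CH2:8])=[O:4].C/[CH:9]=[CH:3]\C>>C=C[C:5]1=[CH:7][CH2:8][C@@H:9](C)[C@@H:3](C)[O:4]1` are C8-C9 and O4-C3. The partners are the ketone `C=C[C:5](=[O:4])[CH:7]=[CH2:8]`, with a vinyl group on each side of its carbonyl, and the alkene `C/[CH:9]=[CH:3]\C`, with one methyl group on each alkene carbon. Around the two new bonds, the drawing reshuffles the rest: C5-O4 drops to a single bond, C8-C7 drops to a single bond, C9-C3 drops to a single bond, and C7-C5 rises to a double bond. So O4, C5, C7 and C8 are the four atoms of the ketone that react, and C9 and C3 are the two from the alkene. The product has a six-membered ring of O4, C5, C7, C8, C9 and C3, with the untouched vinyl group on C5 and a methyl group on each of C9 and C3. The step drawn here, read from left to right, is a hetero-Diels-Alder reaction of a heterodiene with an alkene.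

The saddle point and the minima on both sides were optimised at B3LYP-D3(BJ)/def2-SVP, and the reacting atoms at that saddle point form a ring of six atoms, in the endo arrangement with methyl as the reference group. The other two levels here are single points on those structures. As someone who plans reactions, I have two questions. How high is the barrier on the way to the ring? And how far does that number differ from one level to the next?

The setting, unless another is named: electronic energy, B3LYP-D3(BJ)/def2-SVP, the gas phase, with a barrier measured from the separated molecules. For the climb to the saddle point, the calculation finds a barrier of 15.5 kcal/mol above the separated molecules, in electronic energy at B3LYP-D3(BJ)/def2-SVP in the gas phase. One single point takes a new basis set and returns a barrier of 14.9 kcal/mol above the separated molecules, in electronic energy at B3LYP-D3(BJ)/6-31G(d)//B3LYP-D3(BJ)/def2-SVP in the gas phase. The other brings in a new functional on that basis set and comes out with a barrier of 18.1 kcal/mol above the separated molecules, in electronic energy at M06-2X/6-31G(d)//B3LYP-D3(BJ)/def2-SVP in the gas phase.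

Now the energy balance between the two sides of the step, with the levels in the same order. The computed result for the whole step is a -34.5 kcal/mol reaction energy between the separate, relaxed molecules of the two sides, in electronic energy at B3LYP-D3(BJ)/def2-SVP in the gas phase. The first single point gives a -33.9 kcal/mol reaction energy between the separate, relaxed molecules of the two sides, in electronic energy at B3LYP-D3(BJ)/6-31G(d)//B3LYP-D3(BJ)/def2-SVP in the gas phase. The second gives a -40.4 kcal/mol reaction energy between the separate, relaxed molecules of the two sides, in electronic energy at M06-2X/6-31G(d)//B3LYP-D3(BJ)/def2-SVP in the gas phase.

What does each single point do to the barrier, set against the level of the geometry? In electronic energy in the gas phase, the change from B3LYP-D3(BJ)/def2-SVP to B3LYP-D3(BJ)/6-31G(d)//B3LYP-D3(BJ)/def2-SVP moves the barrier, counted from the separated molecules, by 0.6 kcal/mol: the two values count as about the same. For the second single point, in electronic energy in the gas phase, the change from B3LYP-D3(BJ)/def2-SVP to M06-2X/6-31G(d)//B3LYP-D3(BJ)/def2-SVP raises the barrier, counted from the separated molecules, by 2.6 kcal/mol. Outside that comparison, ωB97M-V/def2-TZVP, which benchmarks usually find more accurate, gives this step a barrier of 22.0 kcal/mol and a reaction energy of -34.5 kcal/mol on the same geometries.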